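I start with what is drawn in `C/[CH:9]=[CH:5]/[CH2:4][O:3]/[CH:2]=[CH:7]/C1CCC1`. O3 sits between C4, a methylene carbon, and C2, a vinylic carbon. C2 is doubly bonded to C7, and C7 carries a cyclobutyl ring. C4 is joined to C5, which is doubly bonded to C9, and C9 carries a methyl group. The product is `C[C@@H:9]([CH:5]=[CH2:4])[C@H:7](C1CCC1)[CH:2]=[O:3]`. I read off the changes. C7-C9 forms. O3-C4 breaks. C2-O3 rises to a double bond, an aldehyde. C4-C5 rises to a double bond. C7-C2 drops to a single bond. C5-C9 drops to a single bond. The reacting atoms form a ring of six atoms at the transition state, and its shape is boat.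

Now the question. How high is the barrier, and which number do I mean by that word? I fix the convention: barriers are counted from the reactant at its lowest located minimum; unless something else is named they are given in electronic energy, in the gas phase, at ωB97M-V/def2-TZVP//B3LYP-D3(BJ)/def2-SVP. Under that convention the calculation finds a barrier in electronic energy above the reactant at its lowest located minimum at ωB97M-V/def2-TZVP//B3LYP-D3(BJ)/def2-SVP in the gas phase that comes to 37.6 kcal/mol.

Next, the kind of energy. Zero-point energy is the vibrational energy that a molecule keeps even in its lowest vibrational state. With that term included I get a barrier in electronic energy with zero-point energy above the reactant at its lowest located minimum at ωB97M-V/def2-TZVP//B3LYP-D3(BJ)/def2-SVP in the gas phase that comes to 35.8 kcal/mol. The thermal step leads to a barrier in enthalpy above the reactant at its lowest located minimum at ωB97M-V/def2-TZVP//B3LYP-D3(BJ)/def2-SVP in the gas phase that comes to 35.5 kcal/mol. Then comes a barrier in free energy (harmonic, 1 atm) above the reactant at its lowest located minimum at ωB97M-V/def2-TZVP//B3LYP-D3(BJ)/def2-SVP in the gas phase that comes to 36.6 kcal/mol. What does the treatment of the low modes do? It yields a barrier in free energy (low modes after Grimme, 1 atm) above the reactant at its lowest located minimum at ωB97M-V/def2-TZVP//B3LYP-D3(BJ)/def2-SVP in the gas phase that comes to 36.3 kcal/mol.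

Now the level of theory, same geometries. Side by side: keeping the structures of the saddle point and of the minima on both sides as B3LYP-D3(BJ)/def2-SVP gave them, the barrier in electronic energy above the reactant at its lowest located minimum in the gas phase is 31.0 kcal/mol at B3LYP-D3(BJ)/def2-SVP, 29.4 kcal/mol at B3LYP-D3(BJ)/6-31G(d), 37.9 kcal/mol at M06-2X/6-311+G(d,p), 39.5 kcal/mol at M06-2X/def2-TZVP and 37.6 kcal/mol at ωB97M-V/def2-TZVP. Against the geometry's own level, in electronic energy in the gas phase, the change from B3LYP-D3(BJ)/def2-SVP to B3LYP-D3(BJ)/6-31G(d)//B3LYP-D3(BJ)/def2-SVP lowers the barrier, counted from the reactant at its lowest located minimum, by 1.6 kcal/mol. Likewise, in electronic energy in the gas phase, the change from B3LYP-D3(BJ)/def2-SVP to M06-2X/6-311+G(d,p)//B3LYP-D3(BJ)/def2-SVP raises the barrier, counted from the reactant at its lowest located minimum, by 7.0 kcal/mol. And in electronic energy in the gas phase, the change from B3LYP-D3(BJ)/def2-SVP to M06-2X/def2-TZVP//B3LYP-D3(BJ)/def2-SVP raises the barrier, counted from the reactant at its lowest located minimum, by 8.5 kcal/mol.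

One item I left open: the standard state. For it the computed value is a barrier in free energy (harmonic, 1 M) above the reactant at its lowest located minimum at ωB97M-V/def2-TZVP//B3LYP-D3(BJ)/def2-SVP in the gas phase that comes to 36.6 kcal/mol.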